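`N#C[c:6]1[cH:1][cH:9]o[cH:2]1.COC(=O)[CH:4]=[CH2:3]`

Before quoting any barrier, ask what the step has to do. C9-C3 forms and C2-C4 forms, joining the furan `N#C[c:6]1[cH:1][cH:9]o[cH:2]1` to the acrylate `[CH2:3]=[CH:4]C(=O)OC`. In the drawn structures C9-C1 drops to a single bond, C6-C2 drops to a single bond, C3-C4 drops to a single bond, and C1-C6 rises to a double bond. The reacting atoms form a ring of six atoms at the saddle point, in the endo arrangement, with the ester carbonyl group s-cis to the reacting C3-C4 double bond, and the product is `COC(=O)[C@H]1C[C@H]2C=C(C#N)[C@@H]1O2`.

How high is the saddle point? That question cannot be answered until a convention is fixed: unless something else is named, an energy here is an electronic energy at ωB97M-V/def2-TZVP on geometries from B3LYP-D3(BJ)/def2-SVP in the gas phase, and a barrier is counted from the separated molecules. Under that convention the calculation finds a barrier in electronic energy above the separated molecules at ωB97M-V/def2-TZVP//B3LYP-D3(BJ)/def2-SVP in the gas phase that comes to 17.6 kcal/mol.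

What does this number leave out? Zero-point energy is the vibrational energy that a molecule keeps even in its lowest quantum state. With it included, the result is a barrier in electronic energy with zero-point energy above the separated molecules at ωB97M-V/def2-TZVP//B3LYP-D3(BJ)/def2-SVP in the gas phase that comes to 19.0 kcal/mol. What does the thermal content of the vibrations, rotations and translations do? On the cheap geometry level, going from electronic energy to enthalpy at B3LYP-D3(BJ)/def2-SVP in the gas phase moves the barrier, counted from the separated molecules, by 0.7 kcal/mol, which counts as about the same. The enthalpy version of the climb is a barrier in enthalpy above the separated molecules at ωB97M-V/def2-TZVP//B3LYP-D3(BJ)/def2-SVP in the gas phase that comes to 18.3 kcal/mol.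

And free energy, the quantity that a rate depends on? The harmonic treatment yields a barrier in free energy (harmonic, 1 atm) above the separated molecules at ωB97M-V/def2-TZVP//B3LYP-D3(BJ)/def2-SVP in the gas phase that comes to 32.5 kcal/mol. How are the softest vibrations handled? Treating them otherwise, one obtains a barrier in free energy (low modes after Grimme, 1 atm) above the separated molecules at ωB97M-V/def2-TZVP//B3LYP-D3(BJ)/def2-SVP in the gas phase that comes to 33.0 kcal/mol. Which standard state is meant? Changing it leaves a barrier in free energy (low modes after Grimme, 1 M) above the separated molecules at ωB97M-V/def2-TZVP//B3LYP-D3(BJ)/def2-SVP in the gas phase that comes to 31.1 kcal/mol.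

One question remains: from where is the count started? With the other starting point, the computed value is a barrier in electronic energy above the complex of the two partners at ωB97M-V/def2-TZVP//B3LYP-D3(BJ)/def2-SVP in the gas phase that comes to 23.3 kcal/mol. The free energy from the same zero is a barrier in free energy (low modes after Grimme, 1 atm) above the complex of the two partners at ωB97M-V/def2-TZVP//B3LYP-D3(BJ)/def2-SVP in the gas phase that comes to 25.8 kcal/mol. How far apart do the two zeros lie on the level of the geometries? There, counted from the complex of the two partners the barrier in electronic energy at B3LYP-D3(BJ)/def2-SVP in the gas phase is 7.9 kcal/mol higher than counted from the separated molecules. One caution: in a basis of this size each partner borrows the other's basis functions once the two are close, which lowers the complex and the transition state by a few kcal/mol against the separated molecules (basis-set superposition).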